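The question is which bonds change between the labelled atoms in `COC(=O)c1ccc([C:7](=[O:3])/[CH:5]=[CH:9]\[O:4][C:1](C)=O)cc1>>COC(=O)c1ccc(/[C:7]([O:3][C:1](C)=O)=[CH:5]/[CH:9]=[O:4])cc1`, and what stands at each reacting atom. In the reactant `COC(=O)c1ccc([C:7](=[O:3])/[CH:5]=[CH:9]\[O:4][C:1](C)=O)cc1`, C7 is a ketone carbon: it carries the aromatic ring, a double bond to O3 and a single bond to C5. Next to it lie C5 and C9, joined by a double bond, each with one hydrogen, and C9 bears O4. O4 is the ester oxygen of an acetate: it is bonded to C1, and C1 carries a double-bonded oxygen and a methyl group. As drawn, from left to right, this step is a 1,5-shift of an acyl group between the two oxygens of an enol ester of a 1,3-dicarbonyl compound.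

The aromatic ring has a methyl ester group at the position opposite C7, and neither the ring nor that group has a bond among those that change. As drawn, C7 and O4 stand on the same side of the C5-C9 double bond. The chain O3, C7, C5, C9, O4 has five atoms, and C1 is attached to its O4 end. C1 changes its oxygen partner: O3-C1 forms and O4-C1 breaks, while the methyl group and the double-bonded oxygen stay on C1. Along the chain, C7-C5 rises to a double bond, O3-C7 drops to a single bond, C5-C9 drops to a single bond and C9-O4 rises to a double bond.

The product `COC(=O)c1ccc(/[C:7](=[CH:5]/[CH:9]=[O:4])[O:3][C:1](C)=O)cc1` is an isomer of the reactant. O3 is now its ester oxygen, C7 bears the aromatic ring, O3 and the new double bond to C5, and C9, with its hydrogen, is an aldehyde carbon with O4 as the carbonyl oxygen. As drawn, O3 and C9 stand on the same side of the C7-C5 double bond.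

Geometries from B3LYP-D3(BJ)/def2-SVP; on them electronic energies in the gas phase, barriers from the reactant at its lowest located minimum. From B3LYP-D3(BJ)/def2-SVP to ωB97M-V/def2-TZVP this step's barrier goes from 13.3 kcal/mol to 16.7 kcal/mol: by +3.4 kcal/mol. Over 160 steps of the class, computed alike, that change has a median of +1.8 kcal/mol; its middle eight tenths run from +1.0 kcal/mol to +2.9 kcal/mol: this step lies over the upper end of that span. In eight of ten or more of these steps the class's median, added to the barrier at B3LYP-D3(BJ)/def2-SVP, gave the barrier at ωB97M-V/def2-TZVP to within 1.1 kcal/mol: on a next step of the class computed alike allow for that much. On this step itself 13.3 kcal/mol with the median added gives 15.1 kcal/mol, 1.6 kcal/mol from the 16.7 kcal/mol at ωB97M-V/def2-TZVP: outside that allowance.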